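Five atoms make up the ring at the saddle point of `Fc1ccc([N:9]=[N+:4]=[N-:8])cc1.CS(=O)(=O)[C:2](C)=[CH2:5]>>CS(=O)(=O)[C@:2]1(C)[N:9](c2ccc(F)cc2)[N:4]=[N:8][CH2:5]1`: N9, N4, N8, C5 and C2.

The step drawn here, read from left to right, is a 1,3-dipolar cycloaddition of an azide to an alkene.

Which bonds change inside that ring? In the drawn structures, N9 carries the fluorinated aryl ring, C2 carries the methyl and methylsulfonyl groups, and C5 is the methylene end of the alkene. Two bonds form, N9-C2 and N8-C5. C2-C5 drops to a single bond, and N9-N4 drops to a single bond. The product `C[C@]1(S(C)(=O)=O)CN=NN1c1ccc(F)cc1` holds all five of these atoms in a closed ring.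

Where was the saddle point located? It was optimised at B3LYP-D3(BJ)/def2-SVP in the gas phase, and so were the minima on both sides. Every other level named here is a single point on those structures.

How high is the barrier at the level of the optimisation, and what does each of the other levels give for the same saddle point? Unless something else is named, barriers are counted from the separated molecules and given in electronic energy, in the gas phase, at B3LYP-D3(BJ)/def2-SVP. The calculation gives a 9.3 kcal/mol barrier at B3LYP-D3(BJ)/def2-SVP in the gas phase, in electronic energy, above the separated molecules. For the whole step it yields a reaction energy of -32.4 kcal/mol at B3LYP-D3(BJ)/def2-SVP in the gas phase, in electronic energy, between the separate, relaxed molecules of the two sides.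

What happens when the dispersion term is left out and the basis set stays? That single point gives a 20.7 kcal/mol barrier at B3LYP/def2-SVP//B3LYP-D3(BJ)/def2-SVP in the gas phase, in electronic energy, above the separated molecules. Its counterpart for the whole step is a reaction energy of -21.0 kcal/mol at B3LYP/def2-SVP//B3LYP-D3(BJ)/def2-SVP in the gas phase, in electronic energy, between the separate, relaxed molecules of the two sides. At B3LYP-D3(BJ)/def2-SVP, in electronic energy, the D3(BJ) dispersion term lowers the barrier, counted from the separated molecules, by 11.4 kcal/mol.

And with another basis set, the dispersion term still left out? Here the calculation arrives at a 20.9 kcal/mol barrier at B3LYP/6-31G(d)//B3LYP-D3(BJ)/def2-SVP in the gas phase, in electronic energy, above the separated molecules. Beside it stands a reaction energy of -20.5 kcal/mol at B3LYP/6-31G(d)//B3LYP-D3(BJ)/def2-SVP in the gas phase, in electronic energy, between the separate, relaxed molecules of the two sides. From B3LYP-D3(BJ)/def2-SVP to B3LYP/6-31G(d)//B3LYP-D3(BJ)/def2-SVP the barrier, counted from the separated molecules, rises by 11.6 kcal/mol; both barriers are in electronic energy in the gas phase.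

What does the third basis set give, with the dispersion term back in place? This single point yields a 15.8 kcal/mol barrier at B3LYP-D3(BJ)/def2-TZVP//B3LYP-D3(BJ)/def2-SVP in the gas phase, in electronic energy, above the separated molecules. The whole step comes to a reaction energy of -21.6 kcal/mol at B3LYP-D3(BJ)/def2-TZVP//B3LYP-D3(BJ)/def2-SVP in the gas phase, in electronic energy, between the separate, relaxed molecules of the two sides. From B3LYP-D3(BJ)/def2-SVP to B3LYP-D3(BJ)/def2-TZVP//B3LYP-D3(BJ)/def2-SVP the barrier, counted from the separated molecules, rises by 6.5 kcal/mol; both barriers are in electronic energy in the gas phase.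

One level remains, a different functional on the basis set of the optimisation. What does it give for this saddle point? Its single point places the step at a 14.8 kcal/mol barrier at ωB97X-D/def2-SVP//B3LYP-D3(BJ)/def2-SVP in the gas phase, in electronic energy, above the separated molecules. The two ends of the step stand at a reaction energy of -37.7 kcal/mol at ωB97X-D/def2-SVP//B3LYP-D3(BJ)/def2-SVP in the gas phase, in electronic energy, between the separate, relaxed molecules of the two sides. From B3LYP-D3(BJ)/def2-SVP to ωB97X-D/def2-SVP//B3LYP-D3(BJ)/def2-SVP the barrier, counted from the separated molecules, rises by 5.5 kcal/mol; both barriers are in electronic energy in the gas phase.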